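Look at the reactant, `C[C:7](N)([NH2:2])[CH2:6][C:5](N)=[CH2:1]`, before anything else. C7 is a saturated carbon that bears a methyl group, two amino groups and the methylene carbon C6. One of those amino nitrogens is N2, and it holds the hydrogen H2. C6 is bonded to C5, which bears an amino group of its own and is double-bonded to the terminal methylene C1.

Now set the products beside it: `N[C:5]([CH3:1])=[CH2:6]` and `[H]/[N:2]=[C:7](\C)N`. What has to change? C1-H2 forms, N2-H2 breaks and C7-C6 breaks. The drawn double bonds shift as well. C7-N2 rises to a double bond, C5-C6 rises to a double bond, and C1-C5 drops to a single bond. Count the atoms involved and you find C1, C5, C6, C7, N2 and H2, so the reacting atoms form a ring of six atoms at the transition state.

That leaves you with questions. How long are the three forming and breaking bonds at the saddle point? How much of its change has each made there? Does the hydrogen sit closer to nitrogen or to carbon?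

Take the geometry to begin with. The calculation gives lengths of 1.38 Å for C1-H2 and 1.34 Å for N2-H2 and 2.11 Å for C7-C6 at the transition state.

To go from lengths to bonding you need a yardstick: the bond orders are of Wiberg's kind, in the IAO basis and the charges are IAO charges, at B3LYP-D3(BJ)/def2-SVP on the data set's geometries. On the hydrogen between its two partners, the calculation finds that N2-H2 has made 51% of its change in bond order at the transition state, and C1-H2 has made 47% of its change in bond order. On this pair, N2-H2 and C1-H2 are about equally far along at the transition state. What about the carbon-carbon bond that holds the two fragments? There the calculation finds that C7-C6 has made 54% of its change in bond order at the transition state, and at the transition state, C7-C6 and N2-H2 are about equally far along. How evenly do all the changes run? The calculation gives a synchronicity of 0.96 at the transition state. And where does that place the transition state between the two sides? By the calculation, the saddle point is central.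

Does charge build up on the atoms that separate? The calculation gives a charge of 0.27 e on C7 at the transition state and a charge of -0.38 e on C6.

Now you are ready to ask about height. A word on conventions: energies are given in electronic energy at B3LYP-D3/TZVP in the gas phase, unless something else is named, and a barrier is counted from the reactant as the data set optimised it on its own. The RGD1 data set gives the energies, at B3LYP-D3/TZVP; ours, on the set's geometries, are the bond orders and charges, at B3LYP-D3(BJ)/def2-SVP; the set assigned the saddle point to this reaction with a trained classifier, and it reports no path followed from it at a DFT level. How high is the climb? The calculation gives a barrier in electronic energy at B3LYP-D3/TZVP in the gas phase (above the reactant as the data set optimised it on its own) that comes to 42.1 kcal/mol. How do the two sides compare? The calculation gives a reaction energy of 7.0 kcal/mol in electronic energy at B3LYP-D3/TZVP in the gas phase (between the molecules of the two sides, each as the data set optimised it on its own). And for the way back, with the two products as the reacting pair, the calculation gives a reverse barrier in electronic energy at B3LYP-D3/TZVP in the gas phase (above the separate products, each as the data set optimised it on its own) that comes to 35.1 kcal/mol.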